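Which bonds have to be made and which broken, and between which labelled atoms? Read them off the reaction as drawn: `CO[C:4](=[O:2])[N-:5][N+:6]#[C:8]COC(C)=O>>CO[c:4]1[o:2][c:8](COC(C)=O)[n:6][n:5]1`. As drawn, from left to right, this step is a ring closure of an N-acyl nitrile imine to a 1,3,4-oxadiazole. The ring closes through the carbonyl oxygen of the alkoxycarbonyl group on nitrogen, not through that group's alkoxy oxygen. Start with C8-O2: this is the one bond that forms, and no bond breaks as drawn. What is the reactant? You have an open chain with two formal charges, a negative one on N5 and a positive one on N6, and N6 carries a triple bond to C8. What sits at the other side of N5? That is the carbonyl carbon C4, which bears O2 as a double bond and a methoxy group as well. And what sits at C8? C8 carries a methylene group, whose carbon bears the oxygen of an acetate ester. Which bonds already drawn change? C4-O2 drops to a single bond, N5-C4 rises to a double bond, and C8-N6 drops to a double bond. What do you get? The product is a neutral five-membered ring of O2, C4, N5, N6 and C8, with no formal charge left on either nitrogen. Every structure stays as optimised in the gas phase; a solvent model changes the energy alone; every barrier here is an electronic energy at B3LYP-D3(BJ)/def2-SVP; the zero of every barrier is the reactant at its lowest located minimum. The barrier of this step is 10.6 kcal/mol in the gas phase, 11.9 kcal/mol in a conductor-like polarizable continuum model of acetonitrile; the shift with the change of medium is +1.3 kcal/mol. Among the steps counted for the class, 134 in all, the same change of medium shifts the barrier by +1.5 kcal/mol in the median, and by +0.6 kcal/mol to +1.9 kcal/mol in eight of ten; this step is one of the counted; it lies within that span. Turning to a further step of this class, the estimate of the barrier in the conductor-like model of acetonitrile is the value in the gas phase plus 1.5 kcal/mol, the margin being 0.9 kcal/mol, the farthest that the span runs from its median; the margin takes up the spread of the shift: how near a continuum model comes to a real solvent is another matter; at 0.9 kcal/mol the margin is over half of the median's 1.5 kcal/mol: the rule says which way the barrier shifts rather than how far. For the step at hand, 10.6 kcal/mol plus 1.5 kcal/mol gives 12.1 kcal/mol; computed in the conductor-like model of acetonitrile, the barrier is 11.9 kcal/mol; the gap, 0.2 kcal/mol, lies inside the margin; without the 1.5 kcal/mol of the rule the gap is 1.3 kcal/mol.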